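`C=[C:3]=[C:5](C)/[N:7]=[C:8](\C)N`

Notes to self on the four-membered ring closure. The ring in which the bonds change is C3, C5, N7 and C8: at the saddle point these four reacting atoms form a ring of four atoms. The starting material is `C=[C:3]=[C:5](C)/[N:7]=[C:8](\C)N`. Reading along the chain: a terminal methylene carbon is double-bonded to C3, C3 is double-bonded to C5, and C5 carries a methyl group and a single bond to N7. N7 is double-bonded to C8, and C8 carries a methyl group and an amino group. The product is `C=[C:3]1[C:5](C)=[N:7][C:8]1(C)N`.

What has to happen, going by the drawings alone? C8-C3 forms, and that is the only new bond. C5-C3 drops to a single bond. C5-N7 rises to a double bond. C8-N7 drops to a single bond. The methylene group on C3 keeps its double bond and ends up outside the new ring. C8 ends up with four single bonds: to C3, to N7, to its methyl group and to the amino group. No atom leaves and no hydrogen moves, so the step is an isomerisation.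

The open questions for these notes: how high is the barrier for closing this ring, and how much does that number move when the level of theory is changed while the structures stay put? Where does the product end of the path lie against the reactant end?

Convention before any number: energies are given in electronic energy at B3LYP-D3(BJ)/def2-SVP in the gas phase, unless something else is named, and a barrier is counted from the minimum at the reactant end of the path. The saddle point and the two minima were optimised at B3LYP-D3(BJ)/def2-SVP, and every other level is a single point on those structures.

For the climb at the geometry's own level the calculation gives a barrier of 30.4 kcal/mol in electronic energy above the minimum at the reactant end of the path at B3LYP-D3(BJ)/def2-SVP in the gas phase. Across the step it gives a reaction energy in electronic energy between the minima at the two ends of the path at B3LYP-D3(BJ)/def2-SVP in the gas phase that comes to 4.5 kcal/mol.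

Next, the same level name with the dispersion term left off. Here the calculation gives a barrier of 30.7 kcal/mol in electronic energy above the minimum at the reactant end of the path at B3LYP/def2-SVP//B3LYP-D3(BJ)/def2-SVP in the gas phase. As for the change, set against B3LYP-D3(BJ)/def2-SVP, B3LYP/def2-SVP//B3LYP-D3(BJ)/def2-SVP moves the barrier, counted from the minimum at the reactant end of the path, by 0.4 kcal/mol, which counts as about the same, both in electronic energy in the gas phase. Across the step the calculation gives a reaction energy in electronic energy between the minima at the two ends of the path at B3LYP/def2-SVP//B3LYP-D3(BJ)/def2-SVP in the gas phase that comes to 5.0 kcal/mol.

Now the two levels with the other basis set, one at a time. For the climb the calculation gives a barrier of 33.1 kcal/mol in electronic energy above the minimum at the reactant end of the path at M06-2X/def2-TZVP//B3LYP-D3(BJ)/def2-SVP in the gas phase. As for the change, set against B3LYP-D3(BJ)/def2-SVP, M06-2X/def2-TZVP//B3LYP-D3(BJ)/def2-SVP raises the barrier, counted from the minimum at the reactant end of the path, by 2.7 kcal/mol, both in electronic energy in the gas phase. Across the step the calculation gives a reaction energy in electronic energy between the minima at the two ends of the path at M06-2X/def2-TZVP//B3LYP-D3(BJ)/def2-SVP in the gas phase that comes to 2.9 kcal/mol.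

Then the remaining level. For the climb the calculation gives a barrier of 30.5 kcal/mol in electronic energy above the minimum at the reactant end of the path at ωB97M-V/def2-TZVP//B3LYP-D3(BJ)/def2-SVP in the gas phase. As for the change, set against B3LYP-D3(BJ)/def2-SVP, ωB97M-V/def2-TZVP//B3LYP-D3(BJ)/def2-SVP moves the barrier, counted from the minimum at the reactant end of the path, by 0.1 kcal/mol, which counts as about the same, both in electronic energy in the gas phase. Across the step the calculation gives a reaction energy in electronic energy between the minima at the two ends of the path at ωB97M-V/def2-TZVP//B3LYP-D3(BJ)/def2-SVP in the gas phase that comes to -0.2 kcal/mol.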